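`COC(=O)[C:5](S(C)(=O)=O)=[N+:2]=[N-:7].C[C:1]#[CH:9]`

Five atoms make up the ring in which the bonds change: C5, N2 and N7 from the diazo compound, C1 and C9 from the alkyne. The reaction as drawn is `COC(=O)[C:5](S(C)(=O)=O)=[N+:2]=[N-:7].C[C:1]#[CH:9]>>COC(=O)[C@@:5]1(S(C)(=O)=O)[N:2]=[N:7][C:1](C)=[CH:9]1`.

The step drawn here, read from left to right, is a 1,3-dipolar cycloaddition of a diazo compound to an alkyne.

Start with the left side. C5 carries the ester group and the methylsulfonyl group, and it is doubly bonded to N2; N2 bears the formal plus charge, and N7, at the end of the chain, bears the formal minus charge. The alkyne has its methyl group on C1 and its lone hydrogen on C9.

Now the right side. All the atoms of both molecules are still there, and the formal charges are gone. Two bonds form, C5-C9 and N7-C1, and they close a five-membered ring that runs C5, N2, N7, C1, C9. So the drawing joins C5 to the carbon with the hydrogen, and N7 to the carbon with the methyl group. C5-N2 drops to a single bond. C9-C1, a triple bond on the left, is a double bond in the ring. C5 now has four different neighbours: the ester group, the methylsulfonyl group, N2 and C9. The drawing gives it one configuration.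

Anyone planning this reaction wants to know what it costs, and for that the calculation comes in. The setting, unless another is named: electronic energy, B3LYP-D3(BJ)/def2-SVP, the gas phase, with a barrier measured from the complex of the two partners. By bond order is meant the Wiberg bond order in the IAO basis, by charge the IAO charge. The path runs in one stage.

The pairs to watch are C5 with C9 and N7 with C1. 24% of the way along the stretch of the path in which the bonds change, the electronic energy at B3LYP-D3(BJ)/def2-SVP in the gas phase lies 23.9 kcal/mol above the complex of the two partners; C5-C9 measures 2.30 Å (bond order 0.21), N7-C1 measures 2.34 Å (0.18).

Where does the transition state lie? The transition state comes at 33% of the stretch of the path in which the bonds change. Judged by how far the bond changes have come at the transition state, 29% on average (under 40% early, over 60% late), the transition state is early; the per cent of the stretch says where it lies on the way, which is another measure.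

How high is it? The calculation gives a 25.1 kcal/mol barrier at B3LYP-D3(BJ)/def2-SVP in the gas phase, in electronic energy, above the complex of the two partners and a 28.1 kcal/mol barrier at ωB97M-V/def2-TZVP//B3LYP-D3(BJ)/def2-SVP in the gas phase, in electronic energy, above the complex of the two partners.

Beyond the transition state, the atoms to look at are again C5 with C9 and N7 with C1. What do those two pairs show there? 52% of the way along the stretch of the path in which the bonds change, the electronic energy at B3LYP-D3(BJ)/def2-SVP in the gas phase lies 18.8 kcal/mol above the complex of the two partners; C5-C9 measures 1.99 Å (bond order 0.61), N7-C1 measures 2.05 Å (0.54).

At 52% of that stretch the path is not yet at its end: the energy there lies 56.4 kcal/mol above the minimum at the product end of the path. The step comes with a reaction energy of -37.6 kcal/mol at B3LYP-D3(BJ)/def2-SVP in the gas phase, in electronic energy, between the minima at the two ends of the path.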